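In `[H]/[N:2]=[CH:9]\N=C.C[CH:7](O)[NH2:3]>>[H]/[N:3]=[C:7](\C)O.C=N[CH2:9][NH2:2]`, the bonds to be made are H7-C9 and H3-N2, and the bonds to be broken are C7-H7 and N3-H3. The bonds that change in this step: a carbon-hydrogen bond forms, a hydrogen-nitrogen bond forms, a carbon-hydrogen bond breaks, a hydrogen-nitrogen bond breaks, a carbon-nitrogen single bond becomes a double bond and a carbon-nitrogen double bond becomes a single bond; the members of its class, steps that start from two molecules, drawn from a public data set and recomputed here, share this pattern. The class takes in which changing bonds share an atom and leaves out all else in a structure; in size the members go up to 9 non-hydrogen atoms. One reactant is an open chain of four heavy atoms: N2, which carries one hydrogen, is double-bonded to C9, and C9 carries one hydrogen and a further nitrogen, itself double-bonded to a methylene end. The other reactant is an amino alcohol on a two-carbon skeleton: C7 carries a methyl group, a hydroxyl group, H7 and the amino nitrogen N3, and H3 is one of the two hydrogens on N3. H7 moves from C7 to C9, and H3 moves from N3 to N2. C7-N3 rises to a double bond and C9-N2 drops to a single bond. At the saddle point the reacting atoms form a ring of six atoms: C7, H7, C9, N2, H3 and N3. The product from the alcohol is an imidic acid, with C7 bearing the methyl and hydroxyl groups and N3 bearing one hydrogen. In the other product, C9 is a methylene carbon between two nitrogens, with the former H7 on it, and N2 is an amino group that holds the former H3. Both barriers are electronic energies in the gas phase, counted from the separated molecules, on geometries from B3LYP-D3(BJ)/def2-SVP. This step's barrier reads 31.0 kcal/mol at B3LYP/def2-SVP and 26.4 kcal/mol at B3LYP-D3(BJ)/def2-SVP, a move by -4.6 kcal/mol. The 33 steps of its class computed alike show -5.6 kcal/mol in the median for that change, eight of ten between -6.7 kcal/mol and -4.8 kcal/mol: this step lies over the upper end of that span. For a next step of this class computed alike: add the class's median to the barrier at B3LYP/def2-SVP and allow for 1.1 kcal/mol: in eight of ten or more of these steps the sum lay that near the barrier at B3LYP-D3(BJ)/def2-SVP. On this step itself the barrier at B3LYP/def2-SVP lies 4.6 kcal/mol from the one at B3LYP-D3(BJ)/def2-SVP; the median added brings it to 25.4 kcal/mol, 1.0 kcal/mol away: within the allowance; the allowance is the greater distance from the median to an end of the span, so a step past the end nearer the median may still lie within it. This step is one of the 33 steps counted.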